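In `O=[S@:2]1[O:5][CH2:1][CH:9]=[CH:4][C@@H:8]1c1ccc(Br)cc1>>O=[S:2]=[O:5].Brc1ccc(/[CH:8]=[CH:4]\[CH:9]=[CH2:1])cc1` the bonds that have to break are C8-S2 and C1-O5. The step drawn here, read from left to right, is a retro-hetero-Diels-Alder loss of sulfur dioxide from a sultine to a diene. The reactant `O=[S@:2]1[O:5][CH2:1][CH:9]=[CH:4][C@@H:8]1c1ccc(Br)cc1` is a six-membered ring of S2, O5, C1, C9, C4 and C8, with its two heteroatoms, sulfur and oxygen, bonded to each other. S2 carries a further, unlabelled oxygen by an exocyclic double bond and is a stereocentre as drawn. C8, the second stereocentre, bears one hydrogen and a para-bromophenyl group. C1 is a methylene carbon bonded to O5, and C9 and C4 share the ring's one carbon-carbon double bond. Two molecules stand on the product side. One is sulfur dioxide, `O=[S:2]=[O:5]`, in which O5-S2 rises to a double bond. The other is the diene `[CH2:1]=[CH:9]/[CH:4]=[CH:8]\c1ccc(Br)cc1`, an open chain of the four carbons C1, C9, C4 and C8. Its new double bonds are C9-C1, with C1 as a terminal methylene, and C8-C4, while C4-C9 drops to a single bond. The aryl group on C8 and the carbon C9 stand cis across C8-C4 as drawn. Neither S2 nor C8 is a stereocentre on this side. All energies are electronic energies in the gas phase; each reaction energy is taken between the separate, relaxed molecules of the two sides; one set of geometries, optimised at B3LYP-D3(BJ)/def2-SVP, serves both levels. At B3LYP/def2-SVP this step's reaction energy is 6.0 kcal/mol; at B3LYP-D3(BJ)/def2-SVP it is 14.3 kcal/mol, a shift of +8.3 kcal/mol. Over 326 counted steps of this class, the same change of level shifts the reaction energy by +7.7 kcal/mol in the median, by +6.0 kcal/mol to +8.9 kcal/mol in eight of ten; among those counted, this step lies inside that span. For a further step in this class, add 7.7 kcal/mol to its reaction energy at B3LYP/def2-SVP to estimate the one at B3LYP-D3(BJ)/def2-SVP; 1.7 kcal/mol is the margin (how far that span reaches from its median); it is the shift's spread that the margin measures: how near either level comes to the true value is another matter. This step by the rule: 6.0 kcal/mol plus 7.7 kcal/mol comes to 13.7 kcal/mol, against 14.3 kcal/mol at B3LYP-D3(BJ)/def2-SVP; the two values lie 0.6 kcal/mol apart, inside the margin. Oxidised sulfur needs a larger basis than def2-SVP. On the same geometries the more reliable ωB97M-V/def2-TZVP gives this step a reaction energy of +8.5 kcal/mol.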